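What stands on the reacting atoms of `C[C:8]([O:7][C@@H:1](c1cccnc1)[CH:4]=[CH2:5])=[CH2:6]`? C1 carries the pyridyl ring and the ether oxygen O7, and it is joined to the vinyl group C4-C5. C8 carries a methyl group, O7 and the methylene end C6. To reach `C[C:8](=[O:7])[CH2:6][CH2:5]/[CH:4]=[CH:1]/c1cccnc1`, C6-C5 forms and O7-C1 breaks. C8-O7 rises to a double bond and C1-C4 rises to a double bond. C6-C8 drops to a single bond and C4-C5 drops to a single bond. The reacting atoms form a ring of six atoms at the transition state, in a chair shape.

How high should the climb be, judged from the structures alone? The forecaster reasoned that the pyridyl ring on C1 would steady positive character at the breaking bond and so lower the barrier. It thought that the ring nitrogen would temper this help slightly. The methyl group on C8 was expected to lower the barrier further. For the reaction energy, the forecaster argued that the new ketone carbonyl should be the main driving force, and it expected the alkene next to the pyridyl ring to add to it.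

Before any number, what has to be fixed is the convention: the level is ωB97M-V/def2-TZVP//B3LYP-D3(BJ)/def2-SVP in the gas phase and the energies are given in electronic energy, unless something else is named; a barrier is counted from the reactant at its lowest located minimum. With that settled, the saddle point stands at a barrier of 29.6 kcal/mol in electronic energy above the reactant at its lowest located minimum at ωB97M-V/def2-TZVP//B3LYP-D3(BJ)/def2-SVP in the gas phase. On the height of the climb, the blind forecast of 24.0 kcal/mol for the barrier in electronic energy above the reactant at its lowest located minimum at ωB97M-V/def2-TZVP//B3LYP-D3(BJ)/def2-SVP in the gas phase came out 5.6 kcal/mol too low. The blind forecast of -22.0 kcal/mol for the reaction energy in electronic energy between the separate, relaxed molecules of the two sides at ωB97M-V/def2-TZVP//B3LYP-D3(BJ)/def2-SVP in the gas phase came out 0.1 kcal/mol too low, which counts as a hit.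

Which other numbers may carry the same name? Start with the kind of energy. Vibration in the ground state comes next, and going from electronic energy to electronic energy with zero-point energy at B3LYP-D3(BJ)/def2-SVP in the gas phase lowers the barrier, counted from the reactant at its lowest located minimum, by 1.4 kcal/mol. The enthalpy of activation is the difference in heat content between saddle point and reactant, thermal terms included. The calculation finds that going from electronic energy to enthalpy at B3LYP-D3(BJ)/def2-SVP in the gas phase lowers the barrier, counted from the reactant at its lowest located minimum, by 1.7 kcal/mol. Then comes the free energy, with a barrier of 28.9 kcal/mol in free energy (harmonic, 1 atm) above the reactant at its lowest located minimum at ωB97M-V/def2-TZVP//B3LYP-D3(BJ)/def2-SVP in the gas phase. Does the standard state matter for one molecule turning into one molecule? The answer is a barrier of 28.9 kcal/mol in free energy (harmonic, 1 M) above the reactant at its lowest located minimum at ωB97M-V/def2-TZVP//B3LYP-D3(BJ)/def2-SVP in the gas phase. Treating the low modes differently yields a barrier of 28.5 kcal/mol in free energy (low modes after Grimme, 1 M) above the reactant at its lowest located minimum at ωB97M-V/def2-TZVP//B3LYP-D3(BJ)/def2-SVP in the gas phase.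

From where is the count taken? A second starting point exists on the path itself, and from it the computed value is a barrier of 26.0 kcal/mol in electronic energy above the minimum at the reactant end of the path at ωB97M-V/def2-TZVP//B3LYP-D3(BJ)/def2-SVP in the gas phase.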